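`[H]/N=[C:8](C)/[N+:9](=[CH:2]\C)[C-:5](C)C`

Notes to self: methyl groups sit on every reacting carbon, two on C5 and one each on C8 and C2, in `[H]/N=[C:8](C)/[N+:9](=[CH:2]\C)[C-:5](C)C>>[H]/N=[C:8](\C)[C:5](C)(C)/[N:9]=[CH:2]/C`. The steps classed with this one are steps that start from one molecule, taken from a public data set and computed anew; they share one pattern of bonds with it: a carbon-carbon bond forms and a carbon-nitrogen bond breaks. The class takes in which changing bonds share an atom and leaves out all else in a structure; in size the members go up to 10 non-hydrogen atoms. C5 also holds the formal minus charge and has three bonds as drawn, the third running to N9. N9 holds the formal plus charge, a double bond to C2 and single bonds to C5 and C8, which puts it at the centre of the labelled atoms. C2 completes its set with one hydrogen. C8 is an imine carbon, with a double bond to a nitrogen that carries one hydrogen, and it is attached to N9. The molecule is neutral overall, with the two opposite charges on neighbouring atoms. C5-C8 forms and C8-N9 breaks: the imine carbon C8 trades N9 for C5. At the saddle point C5, C8 and N9 form a three-membered ring, and C2 lies outside it. The product, `[H]/N=[C:8](\C)[C:5](C)(C)/[N:9]=[CH:2]/C`, has no formal charges. C5 now bears N9 and C8 beside its methyl groups, and N9 is an imine nitrogen with C5 and C2 as its only neighbours. The geometries come from B3LYP-D3(BJ)/def2-SVP; the barriers, electronic energies in the gas phase, count from the minimum at the reactant end of the path. This step's barrier is 23.0 kcal/mol at B3LYP/def2-SVP and 23.6 kcal/mol at B3LYP-D3(BJ)/def2-SVP: it moves by +0.6 kcal/mol. Eight of ten of the 155 steps of its class computed alike show a move between -0.3 kcal/mol and +0.8 kcal/mol, with a median of +0.3 kcal/mol: this step lies inside that span. The class's median move is small, +0.3 kcal/mol, so it is the allowance that counts; take the barrier at B3LYP/def2-SVP of a next step computed alike and add the median of its class; the barrier at B3LYP-D3(BJ)/def2-SVP should lie within 0.6 kcal/mol of that: in the class itself that held for eight of ten or more of the steps. For this step the sum of 23.0 kcal/mol and the median is 23.3 kcal/mol; the barrier at B3LYP-D3(BJ)/def2-SVP is 23.6 kcal/mol, 0.3 kcal/mol away, within the allowance; without the median the distance is 0.6 kcal/mol. This step is one of the 155 steps counted.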